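`[CH:9]#[N+:4][CH2-:6].NC(=O)[CH:5]=[CH2:7]`

The amide group sits on C5, and the other three reacting carbons carry hydrogens and nothing else. C5 holds one hydrogen plus the amide carbon. C7 is the methylene end of the same alkene, with two hydrogens. C9 and C6 belong to the partner molecule: one hydrogen on C9, two on C6.

That partner is `C#[N+][CH2-]`, labelled `[CH:9]#[N+:4][CH2-:6]`. It's a three-atom chain of C9, N4 and C6, with no substituent anywhere. C9 is triply bonded to N4, which carries the formal positive charge. C6 is singly bonded to N4 and carries the formal negative charge.

The alkene is acrylamide, `C=CC(N)=O`, labelled `NC(=O)[CH:5]=[CH2:7]`. The amide carbon is double-bonded to oxygen and single-bonded to a nitrogen with two hydrogens. None of these amide atoms changes a bond as drawn.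

Now the reaction itself, `[CH:9]#[N+:4][CH2-:6].NC(=O)[CH:5]=[CH2:7]>>NC(=O)[C@@H:5]1[CH:9]=[N:4][CH2:6][CH2:7]1`. C9-C5 forms and C6-C7 forms in the same step, while C5-C7 drops to a single bond. The triple bond between C9 and N4 is drawn as a double bond on the product side, and neither N4 nor C6 carries a formal charge there.

The product is a five-membered ring of four carbons and one nitrogen: `NC(=O)[C@@H]1C=NCC1`, labelled `NC(=O)[C@@H:5]1[CH:9]=[N:4][CH2:6][CH2:7]1`. Going round it: C5, C9, N4, C6, C7, then back to C5. The amide group ends up on C5, now a ring carbon with one hydrogen and a drawn stereocentre, directly bonded to C9. C9 keeps its hydrogen and its double bond to N4. C6 and C7 are the two ring methylene groups, side by side between N4 and C5.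

For this reaction's class there is a card, counted over 36 reactions that we computed ourselves; as drawn, each is a 1,3-dipolar cycloaddition of a nitrile ylide to an alkene, and each has a path that joins its two ends; all of them are computed here along the path that bonds the substituted carbon of the alkene to the nitrile carbon of the dipole, and pair a nitrile ylide with a 1,1-disubstituted alkene or a monosubstituted alkene. A barrier counts from the separated molecules; all energies are electronic, at ωB97M-V/def2-TZVP//B3LYP-D3(BJ)/def2-SVP in the gas phase. Eight of ten barriers of the card lie between 0.2 kcal/mol and 10.2 kcal/mol; the median is 4.7 kcal/mol. As an estimate for a member left out, the median of the others has a mean absolute error of 3.7 kcal/mol; for 22% of the members it lies within two kcal/mol. The card's estimate for this reaction, made without it, comes to 4.9 kcal/mol. Computed for this reaction itself, the barrier is 2.3 kcal/mol. That lies inside the span of the card's middle eight tenths. The estimate is 2.6 kcal/mol too high; this miss is smaller than the card's mean error, 3.7 kcal/mol. At the saddle point, for C9-C5 the card's middle eight tenths run from 2.39 Å to 2.56 Å, the card's estimate is 2.48 Å, the calculated length 2.49 Å; for C6-C7 the card's middle eight tenths run from 2.36 Å to 2.51 Å, the card's estimate is 2.44 Å, the calculated length 2.38 Å. By how far its bonds have changed, this is an early transition state.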